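`C/[CH:4]=[CH:8]/C.O=[C:7]=[CH2:12]>>C[CH:4]1[CH2:12][C:7](=O)[CH:8]1C` is the first reaction, and `N[CH-:13][N+:10](O)=[CH2:11].[CH4:2]>>N[CH:13]([N:10](O)[CH3:11])[CH3:2]` is the second reaction. Of the ring closure of butene with ketene and the addition of methane across a charged carbon-nitrogen-carbon chain, which has the higher barrier, and is it the same reaction in electronic energy and in free energy?

Nothing gets an answer on trust here, so the drawings come before any figure, and every claim about them can be checked by counting. Start with the first reaction and read it atom by atom. Its left side carries two neutral molecules. One is butene, a chain of four carbons with its double bond in the middle, between C4 and C8, and a methyl group on each of those two carbons; the slashes in the drawing put the two methyl groups trans across that double bond. The other is ketene, three heavy atoms in a row: a methylene carbon C12, a middle carbon C7 and an oxygen, with a double bond on each side of C7. The right side carries one molecule, a ketone built on a ring of four carbons. Walk round that ring and check it: C4 goes to C12, C12 to C7, C7 to C8, and C8 back to C4. The oxygen stays on C7, and each methyl group stays on the carbon that bore it in butene.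

Two bonds form, C8-C7 and C4-C12, and none breaks. C8-C4 drops to a single bond, and C12-C7 drops to a single bond, while the double bond from C7 to oxygen stands on both sides of the drawing. Check the pairing with care: C8, which bears a methyl group, ends bonded to the carbonyl carbon C7, and C4, which bears the other methyl group, ends bonded to the methylene carbon C12. What is there at the end that was absent at the start is a ring; what has gone is both carbon-carbon double bonds. Every hydrogen stays on the carbon that bore it: eight bonds to hydrogen on butene and two on ketene, ten in all.

Now the second reaction, read the same way. Its left side also carries two molecules. Methane is the plain one: a carbon, C2, with four hydrogens, of which one is named H2. The other is a short chain with formal charges: C13 has a minus sign and bears an amino group and one hydrogen, N10 has a plus sign and bears a hydroxyl group, and C11 is a methylene end joined to N10 by a double bond. The two charges cancel, so that molecule is neutral overall. Count its bonds to hydrogen: two on the amino group, one on the hydroxyl group, one on C13 and two on C11, six in all, and with methane's four that makes ten. The right side carries one open chain with no ring and no formal charge.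

Two bonds form, C13-C2 and C11-H2, and one breaks, C2-H2. Methane is split across the two ends of the charged chain: C2 with its three remaining hydrogens ends on C13 as a methyl group, and H2 ends on C11, which is a methyl group on the right. N10 keeps its hydroxyl group, C13 keeps its amino group and its hydrogen, and neither atom carries a formal charge in the product. The double bond drawn at C11 stands as a single bond on the right.

Lay the two reactions side by side and test what they share. Each sends two molecules in and brings one out, and in each both new bonds join one partner to the other. The differences are many: the first reaction closes a ring and the second leaves an open chain; the first has carbon and oxygen as its heavy atoms and the second has nitrogen as well; the first starts from uncharged molecules and the second from a molecule with two formal charges; the first has seven heavy atoms and the second six. Put the two lists of changing bonds next to each other, and in the second reaction a hydrogen is among the atoms whose bonds form or break, in the first reaction none is; both start from two molecules and end as one; the two are paired because their electronic barriers lie within 5.0 kcal/mol, their heavy atoms within three, they share no molecule and are not of one class.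

All barriers here stand at ωB97M-V/def2-TZVP on geometries from B3LYP-D3(BJ)/def2-SVP in the gas phase; each barrier is counted from the separated molecules. Zero-point and thermal terms come from a frequency calculation at B3LYP-D3(BJ)/def2-SVP, at 298.15 K. From electronic energy to free energy, the first reaction's barrier in kcal/mol reads 28.8 (electronic energy), 31.5 (zero-point energy added), 30.2 (enthalpy), 42.9 (free energy, harmonic, 1 atm), 41.0 (free energy, low modes after Grimme, 1 M). The second reaction's barrier in kcal/mol: electronic energy 30.4; with zero-point energy 29.4; enthalpy 28.5; free energy (harmonic, 1 atm) 38.4; free energy (low modes after Grimme, 1 M) 36.5.

Back to the drawings: two molecules stand on the left of each arrow and one on the right. Moving the standard state from 1 atm to 1 M lowers both free-energy barriers by 1.9 kcal/mol at 298.15 K (RT ln 24.46): in each reaction two molecules become one saddle point. What is left of the last step once the standard state is set aside, about +0.1 in the first reaction and about 0.0 kcal/mol in the second, is the low modes' treatment after Grimme.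

The second reaction's barrier is the higher by 1.6 kcal/mol in electronic energy and the lower by 4.5 kcal/mol in free energy (low modes after Grimme, 1 M): the two have changed places. Step by step, the first reaction's barrier less the second's changes by +3.7 with zero-point energy, by -0.4 on the way to enthalpy, by +2.8 on the way to free energy and by 0.0 kcal/mol in the last step: together +6.1 kcal/mol, from -1.6 kcal/mol in electronic energy to +4.5 kcal/mol in free energy (low modes after Grimme, 1 M); a plus raises the first reaction's barrier against the second's. No other step moves the gap as far as zero-point energy does; that step leads in 57 of every 100 pairs of this kind (a hydrogen at the changing bonds in one reaction alone; both from two molecules to one) drawn as this one is, computed alike, in which one step leads at all. Zero-point energy shifts the second reaction's barrier by -1.0 and the first reaction's by +2.7 kcal/mol; 3.7 kcal/mol lies between the two steps, and the lower one is the second reaction's.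

C2-H2 sits in methane, the right-hand molecule on the reactant side of the second reaction, as one of its four bonds to hydrogen. In the calculation, the first reaction has ten modes above 2,500 cm-1 in the two separate molecules and ten at the saddle point; the second has ten and nine; in both the first count equals the number of bonds to hydrogen atoms; in the second reaction one bond to hydrogen breaks, C2-H2, and one such mode is missing at the saddle point; in the first reaction none breaks and none is missing. With the stretches of the bonds to hydrogen taken apart from everything else, of the two zero-point steps the modes above 2,500 cm-1 give +0.2 in the first reaction and -4.3 kcal/mol in the second, 4.5 kcal/mol apart, the lower in the second reaction; all other modes together give +2.5 in the first and +3.3 kcal/mol in the second. For the butene and ketene reaction set beside the methane reaction, as in 67 of 100 pairs of this kind, the reaction with a hydrogen among the atoms whose bonds form or break has the lower zero-point step; this share is counted over all pairs of the kind, and asks only which zero-point step is the lower. In the second reaction one stretch of a bond to hydrogen, a mode above 2,500 cm-1, is there in the two separate molecules and not at the saddle point: that of the bond that breaks; its zero-point energy comes off the barrier; of the 4.5 kcal/mol that the modes above 2,500 cm-1 put between the two zero-point steps, all other modes together take back 0.8 kcal/mol.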